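`[CH3:6][OH:7].FC(F)[C:5](c1cccc(C(F)(F)F)c1)=[O:9]`

Exam question: how high is the barrier of the step below at each of three levels of theory, and how far does each value lie from the value at the level of the geometry?

In the ketone, C5 is double-bonded to O9 and carries a difluoromethyl group and a phenyl ring with a trifluoromethyl group in the meta position. In the alcohol, C6 carries H6, O7 carries H7, and C6 and O7 are joined by a single bond. The reaction as drawn is `[CH3:6][OH:7].FC(F)[C:5](c1cccc(C(F)(F)F)c1)=[O:9]>>[CH2:6]=[O:7].FC(F)[C@H:5](c1cccc(C(F)(F)F)c1)[OH:9]`.

The step drawn here, read from left to right, is an uncatalysed transfer of two hydrogens from an alcohol to a carbonyl group.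

Reading the two sides, H6 passes from C6 to C5, and H7 passes from O7 to O9. Two bonds form, H6-C5 and H7-O9, and two break, H6-C6 and O7-H7. C6-O7 rises to a double bond, and C5-O9 drops to a single bond.

The saddle point of this step and the minima on both sides were optimised at B3LYP-D3(BJ)/def2-SVP. Each other level is a single point on those geometries. What barrier does each level give, and what reaction energy?

For the energies that come next, barriers are counted from the separated molecules; unless something else is named they are given in electronic energy, in the gas phase, at B3LYP-D3(BJ)/def2-SVP. The level of the geometry itself gives a barrier of 21.4 kcal/mol in electronic energy above the separated molecules at B3LYP-D3(BJ)/def2-SVP in the gas phase. One single point on those structures yields a barrier of 29.6 kcal/mol in electronic energy above the separated molecules at M06-2X/def2-TZVP//B3LYP-D3(BJ)/def2-SVP in the gas phase. The remaining single point yields a barrier of 23.8 kcal/mol in electronic energy above the separated molecules at PBE0-D3(BJ)/def2-TZVP//B3LYP-D3(BJ)/def2-SVP in the gas phase.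

Now the two sides of the step. The level of the geometry returns a reaction energy of 3.1 kcal/mol in electronic energy between the separate, relaxed molecules of the two sides at B3LYP-D3(BJ)/def2-SVP in the gas phase. The single points, in the same order, return a reaction energy of 2.2 kcal/mol in electronic energy between the separate, relaxed molecules of the two sides at M06-2X/def2-TZVP//B3LYP-D3(BJ)/def2-SVP in the gas phase, and then a reaction energy of 3.9 kcal/mol in electronic energy between the separate, relaxed molecules of the two sides at PBE0-D3(BJ)/def2-TZVP//B3LYP-D3(BJ)/def2-SVP in the gas phase.

How far does each single-point barrier lie from the value at the level of the geometry? Taking the levels in the same order, going from B3LYP-D3(BJ)/def2-SVP to M06-2X/def2-TZVP//B3LYP-D3(BJ)/def2-SVP, in electronic energy in the gas phase, raises the barrier, counted from the separated molecules, by 8.2 kcal/mol. For the remaining level, going from B3LYP-D3(BJ)/def2-SVP to PBE0-D3(BJ)/def2-TZVP//B3LYP-D3(BJ)/def2-SVP, in electronic energy in the gas phase, raises the barrier, counted from the separated molecules, by 2.5 kcal/mol.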